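Start with what is drawn: `CC[C@:2]1(C2OCCO2)[CH2:6][C:7](=O)[O:8]1>>CC[C:2](C1OCCO1)=[O:8].O=[C:7]=[CH2:6]`. What sits on the reacting atoms? You see a four-membered ring with one oxygen in it. C2 carries an ethyl group and a dioxolane ring. Its ring neighbours are the methylene C6 and the oxygen O8, and C7 is the carbonyl carbon. Which bonds change? C6-C2 breaks and O8-C7 breaks. C2-O8 rises to a double bond and C6-C7 rises to a double bond.

The step drawn here, read from left to right, is a [2+2] cycloreversion of a beta-lactone to a ketene and a carbonyl compound.

How costly should this be? The forecaster reasoned that opening the small ring would help. The forecaster argued that two sigma bonds would be traded for two pi bonds, one of them in a poorly stabilised ketene. Ketene formation was therefore expected to be uphill, softened a little by the substitution at the product ketone. The forecaster reasoned that a polar, forbidden-like transition state would cost extra and put the barrier above the products.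

Now for the numbers: energies are given in electronic energy at ωB97M-V/def2-TZVP//B3LYP-D3(BJ)/def2-SVP in the gas phase, unless something else is named, and a barrier is counted from the reactant at its lowest located minimum. How high is the saddle point? The calculation gives a barrier of 58.7 kcal/mol in electronic energy above the reactant at its lowest located minimum at ωB97M-V/def2-TZVP//B3LYP-D3(BJ)/def2-SVP in the gas phase. The blind forecast of 52.0 kcal/mol for the barrier in electronic energy above the reactant at its lowest located minimum at ωB97M-V/def2-TZVP//B3LYP-D3(BJ)/def2-SVP in the gas phase came out 6.7 kcal/mol too low.

Now leave the bare electronic energy behind. The first correction brings a barrier of 55.5 kcal/mol in electronic energy with zero-point energy above the reactant at its lowest located minimum at ωB97M-V/def2-TZVP//B3LYP-D3(BJ)/def2-SVP in the gas phase. The enthalpy of activation is the heat content of the saddle point minus that of the reactant. Next you read a barrier of 56.0 kcal/mol in enthalpy above the reactant at its lowest located minimum at ωB97M-V/def2-TZVP//B3LYP-D3(BJ)/def2-SVP in the gas phase. And once entropy enters? You arrive at a barrier of 54.8 kcal/mol in free energy (harmonic, 1 atm) above the reactant at its lowest located minimum at ωB97M-V/def2-TZVP//B3LYP-D3(BJ)/def2-SVP in the gas phase. What about the low modes? Here you find a barrier of 54.8 kcal/mol in free energy (low modes after Grimme, 1 atm) above the reactant at its lowest located minimum at ωB97M-V/def2-TZVP//B3LYP-D3(BJ)/def2-SVP in the gas phase. And the standard state? The two remaining entries are a barrier of 54.8 kcal/mol in free energy (harmonic, 1 M) above the reactant at its lowest located minimum at ωB97M-V/def2-TZVP//B3LYP-D3(BJ)/def2-SVP in the gas phase and a barrier of 54.8 kcal/mol in free energy (low modes after Grimme, 1 M) above the reactant at its lowest located minimum at ωB97M-V/def2-TZVP//B3LYP-D3(BJ)/def2-SVP in the gas phase.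

Next, hold the structures fixed and change the method. With the saddle point and the minima on both sides kept as optimised at B3LYP-D3(BJ)/def2-SVP, the barrier in electronic energy above the reactant at its lowest located minimum in the gas phase comes to 54.7 kcal/mol at B3LYP-D3(BJ)/def2-SVP, 62.1 kcal/mol at M06-2X/6-31G(d), 60.6 kcal/mol at PBE0-D3(BJ)/def2-SVP, 63.4 kcal/mol at ωB97X-D/def2-SVP and 58.7 kcal/mol at ωB97M-V/def2-TZVP. Each of these can be set against the geometry's own level. Going from B3LYP-D3(BJ)/def2-SVP to M06-2X/6-31G(d)//B3LYP-D3(BJ)/def2-SVP, in electronic energy in the gas phase, raises the barrier, counted from the reactant at its lowest located minimum, by 7.4 kcal/mol. In the same way, going from B3LYP-D3(BJ)/def2-SVP to PBE0-D3(BJ)/def2-SVP//B3LYP-D3(BJ)/def2-SVP, in electronic energy in the gas phase, raises the barrier, counted from the reactant at its lowest located minimum, by 5.9 kcal/mol. The third comparison runs alike: going from B3LYP-D3(BJ)/def2-SVP to ωB97X-D/def2-SVP//B3LYP-D3(BJ)/def2-SVP, in electronic energy in the gas phase, raises the barrier, counted from the reactant at its lowest located minimum, by 8.6 kcal/mol.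

What about a surrounding medium? Going from the gas phase to a conductor-like polarizable continuum model of acetonitrile at B3LYP-D3(BJ)/def2-SVP, in electronic energy, moves the barrier, counted from the reactant at its lowest located minimum, by 0.6 kcal/mol, which counts as about the same, and going from the gas phase to the SMD (solvation model based on density) continuum model of acetonitrile at B3LYP-D3(BJ)/def2-SVP, in electronic energy, moves the barrier, counted from the reactant at its lowest located minimum, by 0.2 kcal/mol, which counts as about the same. For the second solvent, going from the gas phase to a conductor-like polarizable continuum model of toluene at B3LYP-D3(BJ)/def2-SVP, in electronic energy, moves the barrier, counted from the reactant at its lowest located minimum, by 0.3 kcal/mol, which counts as about the same, and going from the gas phase to the SMD (solvation model based on density) continuum model of toluene at B3LYP-D3(BJ)/def2-SVP, in electronic energy, moves the barrier, counted from the reactant at its lowest located minimum, by 0.2 kcal/mol, which counts as about the same.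

Where does the step lead? First you meet a reaction energy of 23.4 kcal/mol in electronic energy between the minima at the two ends of the path at B3LYP-D3(BJ)/def2-SVP in the gas phase. Beside it stands a reaction energy of 26.4 kcal/mol in electronic energy between the minima at the two ends of the path at ωB97M-V/def2-TZVP//B3LYP-D3(BJ)/def2-SVP in the gas phase. The third number of this sort is a reaction energy of 32.9 kcal/mol in electronic energy between the separate, relaxed molecules of the two sides at ωB97M-V/def2-TZVP//B3LYP-D3(BJ)/def2-SVP in the gas phase. On that last figure, the blind forecast of 30.0 kcal/mol for the reaction energy in electronic energy between the separate, relaxed molecules of the two sides at ωB97M-V/def2-TZVP//B3LYP-D3(BJ)/def2-SVP in the gas phase came out 2.9 kcal/mol too low.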